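What happens when this nitrile oxide meets this alkyne, and how high is the barrier?

Look at the drawing, `CC(=O)[C:1]#[N+:9][O-:4].C[C:6]#[C:2]C=O>>CC(=O)[c:1]1[n:9][o:4][c:2](C=O)[c:6]1C`, and take the groups at the reacting atoms one by one. In the nitrile oxide, C1 carries an acetyl group, so a carbonyl carbon stands directly next to C1. C1 is triple-bonded to N9, N9 carries the formal plus charge, and O4, attached to N9, carries the formal minus charge. In the alkyne, a triple bond joins C6 and C2. C6 carries a methyl group, and C2 carries a formyl group, the aldehyde end of the molecule.

As drawn, from left to right, this step is a 1,3-dipolar cycloaddition of a nitrile oxide to an alkyne.

Now follow the atoms. The nitrile oxide offers two ends, C1 and O4, with N9 between them. The alkyne offers its two ends, C6 and C2. Two bonds form, and the drawing tells us which end meets which. C1-C6 is a new bond between the carbon bearing the acetyl group and the carbon bearing the methyl group. O4-C2 is a new bond between the oxygen and the carbon bearing the formyl group. C1-N9 and C6-C2 are each drawn as triple bonds on the left, and each ends as a bond of the new ring. At the saddle point, the reacting atoms C1, N9, O4, C2 and C6 form a ring of five atoms. The acetyl, methyl and formyl groups keep their own bonds as drawn.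

The product is neutral at every atom as drawn. Its new five-membered ring holds three carbons, a nitrogen and an oxygen, with the acetyl group on C1, the methyl group on C6 and the formyl group on C2.

B3LYP-D3(BJ)/def2-SVP, gas phase, for energies, geometries and harmonic frequencies alike; in this class two molecules meet at the saddle point, and both barriers count from the separated molecules. The energy that vibrations keep at absolute zero, the zero-point energy, differs between starting point and saddle point: that difference is added. A correction of +1.0 kcal/mol leads from 8.1 kcal/mol in electronic energy to 9.1 kcal/mol with zero-point energy. Over 118 counted reactions of the class: a median of +0.6 kcal/mol, +0.3 kcal/mol to +1.0 kcal/mol for four in five. Among these reactions a correction of +0.6 kcal/mol brought the electronic barrier to the one with zero-point energy, within a margin of 0.4 kcal/mol, in at least four cases in five. Here: 8.7 kcal/mol by the sum, 9.1 kcal/mol by the calculation: 0.4 kcal/mol apart, inside the margin.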